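What could be seen before any calculation, and what stayed hidden? The forecaster had the drawn structures, `[H]/N=[C:3](/N)[CH:7](C)/[N:9]=[CH:6]/C` on one side and `C[C-:6]=[N+:9]=[CH:7]C` with `[H]/N=[CH:3]/N` on the other, and the list of bonds that change. It had no length, no bond order and no energy.

The drawing says this. H6 sits on C6, the imine carbon, and ends on C3, the amidine carbon. C6-H6 breaks, C3-H6 forms, and C7-C3 breaks, so one molecule becomes two. The atoms that link these changes are H6, C6, N9, C7 and C3.

The forecaster reasoned that a hydrogen passed round so small an array would be bent and poorly aligned, which should add to the cost. It thought that the methyl groups on C7 and C6 would help only slightly. The forecaster judged the ylide fragment to be high in energy, and it expected the step to run strongly against the energy. From this it expected a high barrier and a late transition state. The hydrogen should then be past the midpoint of its way to C3, and C7-C3 should be clearly stretched.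

What has to be known first is where the hydrogen stands at the saddle point. At the start the optimised structure has C6-H6 measuring 1.11 Å at the reactant end of the path. The saddle point shows C6-H6 measuring 1.54 Å at the transition state. On this breaking bond, the forecast of 1.40 Å for C6-H6 came out 0.14 Å too short, which counts as a hit. And the bond on the other side of H6? The geometry there has C3-H6 measuring 1.28 Å. The forecast of 1.45 Å for C3-H6 came out 0.17 Å too long. The third distance to ask about belongs to the two carbons that part: the calculation finds C7-C3 measuring 1.53 Å at the reactant end of the path and C7-C3 measuring 2.18 Å at the transition state.

Lengths alone do not say how far a bond has changed, and a second measure is needed. Here by bond order is meant the Wiberg bond order in the IAO basis, by charge the IAO charge, at B3LYP-D3(BJ)/def2-SVP. By that measure the saddle point carries C3-H6 with a bond order of 0.58 at the transition state, C6-H6 with a bond order of 0.34 and C7-C3 with a bond order of 0.35. How far along is that? On average the three forming and breaking bonds stand at 63% of their change in bond order. As to the place of the saddle point on the path, the blind forecast that the transition state would be late holds: this is a late transition state.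

What remains is the height. A convention comes before it: what follows is electronic energy at ωB97M-V/def2-TZVP on geometries from B3LYP-D3(BJ)/def2-SVP in the gas phase wherever nothing else is named, with each barrier counted from the minimum at the reactant end of the path. Between the two ends the calculation gives a 46.4 kcal/mol reaction energy in electronic energy between the minima at the two ends of the path at ωB97M-V/def2-TZVP//B3LYP-D3(BJ)/def2-SVP in the gas phase. The climb itself comes out as a barrier of 77.4 kcal/mol in electronic energy above the minimum at the reactant end of the path at ωB97M-V/def2-TZVP//B3LYP-D3(BJ)/def2-SVP in the gas phase. Against that number, the blind forecast of 55.0 kcal/mol for the barrier in electronic energy above the minimum at the reactant end of the path at ωB97M-V/def2-TZVP//B3LYP-D3(BJ)/def2-SVP in the gas phase came out 22.4 kcal/mol too low.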